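What does one trifluoromethyl group in place of one methyl group do to the barrier of this ring closure? Both members share the same partner, `C/[N:6]=[N+:5](\C)[N-:3]C(=O)CC#N`: a chain of three nitrogens, N6, N5 and N3, with a methyl group on N6 and another on N5, a formal positive charge on N5, a formal negative charge on N3, and the cyanoacetyl group on N3. Its partner is a terminal alkyne, `[CH:9]#[C:2]C` in the methyl member and `[CH:9]#[C:2]C(F)(F)F` in the trifluoromethyl member. Two bonds must form, N6-C9 at the terminal carbon and N3-C2 at the inner carbon. The methyl product `C[C:2]1=[CH:9][N:6](C)[N:5](C)[N:3]1C(=O)CC#N` carries a five-membered ring. The group we change sits on C2, an atom that gains a bond, and C9, the other alkyne carbon, is its neighbour.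

Does the barrier move at all, and in which direction? Does the bond at C2 respond, or the one at C9, or both? Before we put up any energies, we agree on terms: the level is ωB97M-V/def2-TZVP//B3LYP-D3(BJ)/def2-SVP in the gas phase and the energies are given in electronic energy, unless something else is named; a barrier is counted from the separated molecules. In the calculation, going from the methyl member to the trifluoromethyl member lowers the barrier in electronic energy above the separated molecules at ωB97M-V/def2-TZVP//B3LYP-D3(BJ)/def2-SVP in the gas phase by 1.7 kcal/mol, from 12.1 kcal/mol to 10.4 kcal/mol.

Now we look at the two transition states, one bond at a time. The group stands on C2. The bond to ask about next is N3-C2. How long is it in each member? N3-C2 at the transition state of the methyl member, 2.26 Å, is longer than that bond at the transition state of the trifluoromethyl member, 2.22 Å. Length is one measure and bond order is another: bond orders are Wiberg bond orders in the IAO basis, at B3LYP-D3(BJ)/def2-SVP. How far has N3-C2 come on its way to the product? The share of its change in bond order that N3-C2 has made at the transition state of the methyl member, 27%, and that at the transition state of the trifluoromethyl member, 26%, are about the same.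

We walk across to the other end of the alkyne, to C9. What has happened to N6-C9? In the optimised structures, N6-C9 at the transition state of the methyl member, 2.05 Å, is shorter than that bond at the transition state of the trifluoromethyl member, 2.10 Å. On the bond-order side, the share of its change in bond order that N6-C9 has made at the transition state of the trifluoromethyl member, 29%, is smaller than that at the transition state of the methyl member, 35%.

Now we hold each member on its own and set its two new bonds side by side. How do they stand in the methyl member? N6-C9 at the transition state of the methyl member, 2.05 Å, is shorter than N3-C2, 2.26 Å. And with the trifluoromethyl group on C2? N3-C2 at the transition state of the trifluoromethyl member, 2.22 Å, is longer than N6-C9, 2.10 Å. As for progress, at the transition state of the trifluoromethyl member, N6-C9 and N3-C2 are about equally far along.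

Where on the path do these saddle points stand? The transition state is early in both members.

Then we go on to the two products. For this end of the step, the reaction energy in electronic energy between the separate, relaxed molecules of the two sides at ωB97M-V/def2-TZVP//B3LYP-D3(BJ)/def2-SVP in the gas phase for the trifluoromethyl member, -62.8 kcal/mol, is lower than that for the methyl member, -60.6 kcal/mol.

One more pair of barriers closes the board: the barrier in electronic energy above the separated molecules at B3LYP-D3(BJ)/def2-SVP in the gas phase for the methyl member, 5.8 kcal/mol, and that for the trifluoromethyl member, 5.1 kcal/mol, are about the same.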